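The bonds to make in `CC[C:2]#[N+:5][O-:3].O=C/[CH:7]=[CH:8]/Cl>>CC[C:2]1=[N:5][O:3][C@H:8](Cl)[C@H:7]1C=O` are C2-C7 and O3-C8. No bond has to be broken outright. As drawn, two others give up order: C2-N5 is triple on the left and double on the right, and C7-C8 drops to a single bond. All of this belongs to the same step.

The nitrile oxide `CC[C:2]#[N+:5][O-:3]` is a chain of three atoms, C2, N5 and O3, with an ethyl group on C2, a formal plus on N5 and a formal minus on O3. The other partner, `O=C/[CH:7]=[CH:8]/Cl`, is an alkene with an aldehyde group on C7 and a chlorine on C8, drawn trans across C7-C8. The product pairs the ends one way: C2, the carbon that carries the ethyl group, joins C7, the carbon that carries the aldehyde group, and O3 joins C8, the carbon that carries the chlorine. Counting round `CC[C:2]1=[N:5][O:3][C@H:8](Cl)[C@H:7]1C=O`, the atoms C2, N5, O3, C8 and C7 make a five-membered ring with C2-N5 as its one double bond. The formal charges of the nitrile oxide are gone, and C7 and C8 are now stereocentres. The ethyl group, the chlorine and the aldehyde group stay on as substituents of the new ring.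

At the saddle point the reacting atoms form a ring of five atoms, and the aldehyde's carbonyl group is turned s-trans to the reacting C7-C8 double bond. What I want from the calculation, before I plan anything around this cycloaddition, is the height of that saddle point and how firm that figure is from one setting to the next.

No structure was relaxed in a solvent: each number there rests on single points at the gas-phase geometries and is set against the gas phase; energies are electronic, at B3LYP-D3(BJ)/def2-SVP, the barrier counted from the complex of the two partners; 0.5 kcal/mol or less counts as about the same. The calculation gives a barrier of 15.7 kcal/mol in the gas phase. C2 and O3 are the two ends of the three-atom chain that take up the new bonds. With the conductor-like model, acetonitrile lowers the barrier by 0.6 kcal/mol; toluene lowers it by 0.3 kcal/mol: the second counts as about the same as in the gas phase. With SMD, acetonitrile lowers the barrier by 0.6 kcal/mol; toluene raises it by 0.1 kcal/mol: the second counts as about the same as in the gas phase. C7 and C8 are the two alkene carbons, and each ends up with one hydrogen and one substituent besides its ring bonds. For each solvent the two continuum models, the conductor-like one and SMD, give barriers within 0.5 kcal/mol of each other. By charge is meant the IAO charge. The labelled atoms are C2, N5 and O3 of the nitrile oxide and C7 and C8 of the alkene; at them C2-C7 and O3-C8 form, C7-C8 drops to a single bond, and C2-N5 goes from triple to double. Signs aside, the labelled atoms bear 0.12 e less charge at the transition state than at the reactant end of the path. Take 100 steps computed alike whose labelled atoms bear over 0.10 e less charge, signs aside, at the transition state: acetonitrile in the conductor-like model lowers the barrier in 31 of them, leaves it about the same in 37 and raises it in 32; this step is among the 31 with the lower barrier; in SMD acetonitrile lowers this step's barrier.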